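The bonds to be made and broken are named by the atom labels of the reaction as drawn, `[CH2:5]=[S+:4][O-:9].C/[CH:6]=[CH:3]\C=O>>C[C@H:6]1[O:9][S:4][CH2:5][C@H:3]1C=O`. The step drawn here, read from left to right, is a 1,3-dipolar cycloaddition of a sulfine (a thiocarbonyl oxide) to an alkene.

On the left stand two molecules. The sulfine `[CH2:5]=[S+:4][O-:9]` is a chain of three heavy atoms: the methylene carbon C5 is doubly bonded to S4, and S4 is singly bonded to O9. As drawn, S4 carries a formal positive charge and O9 a formal negative charge. C5 bears two hydrogens and no further group. The alkene `C/[CH:6]=[CH:3]\C=O` has its double bond between C6 and C3. C6 carries a methyl group and one hydrogen. C3 carries a formyl group and one hydrogen, so a carbonyl group stands directly next to the reacting double bond. The methyl and formyl groups are drawn cis across C3-C6.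

The labels show which end of the sulfine meets which carbon of the alkene. C5 is joined to C3, the carbon bearing the formyl group, and O9 is joined to C6, the carbon bearing the methyl group. C5-C3 forms as a new carbon-carbon bond, and O9-C6 forms as a new carbon-oxygen bond. C5-S4 drops to a single bond, and C3-C6 drops to a single bond. S4 and O9 are joined by a single bond in both drawings. No connection between labelled atoms is lost outright, and the formal charges on S4 and O9 are absent from the product.

The product `C[C@H:6]1[O:9][S:4][CH2:5][C@H:3]1C=O` is a saturated five-membered ring, read round as C6, O9, S4, C5 and C3. Oxygen and sulfur are neighbours in this ring, and S4 now stands between O9 and C5 with two single bonds. The methyl group remains on C6 and the formyl group on C3, both outside the ring, and these two ring carbons are drawn as stereocentres. The formyl group itself is drawn alike on both sides of the reaction. The transition state between these structures is endo, with the formyl group s-cis to the alkene's double bond, and at this transition state the reacting atoms C5, C3, C6, O9 and S4 form a ring of five atoms.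

At B3LYP-D3(BJ)/def2-SVP in the gas phase: electronic energies, counted from the complex of the two partners; a bond's progress is the share made of its change in Wiberg bond order between the path's two ends. 12.9 kcal/mol is the barrier, -35.4 kcal/mol the reaction energy. The saddle point has C5-C3 at 2.35 Å (bond order 0.32) and O9-C6 at 2.03 Å (bond order 0.38). There the two forming bonds have come 36% of their way on the mean; in its class, 299 steps computed alike, the median is 37% and eight of ten lie between 33% and 39%: this step lies inside that span. Cut in two at their median reaction energy, -30.6 kcal/mol, these steps part so: the more downhill half has its saddle points at a median of 36%, the other half at 38%: in this class the bonds have come less far at the saddle points of the more downhill steps; this step is of the more downhill half. Three classes, computed alike and ordered by their median reaction energies, each with that median and, behind it, the median of how far the bonds have come at its saddle points: 149 steps of the kind a 1,3-dipolar cycloaddition of a nitrile imine to an alkyne: -107.9 kcal/mol, 15%; this step's own class, 299 steps: -30.6 kcal/mol, 37%; 128 steps of the kind a loss of dihydrogen from a five-membered ring (a 1,4-elimination across the ring): +10.1 kcal/mol, 47%. Within 4 points of the median of this step's class: there lie eight of ten or more of its steps, and so much a next step of the class has to allow for; less far the more downhill that next step is. The def2-SVP basis is too small for the bonds of oxidised sulfur. With the geometries unchanged, a better level, ωB97M-V/def2-TZVP, gives this step a barrier of 20.5 kcal/mol and a reaction energy of -31.5 kcal/mol. At ωB97M-V/def2-TZVP the median reaction energy for this step's class would be about -27 kcal/mol in place of -30.6 kcal/mol.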